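Two reactions stand side by side: the first reaction, `C[C:1]1=[C:4](O)[C:10](=O)[O:6]1>>C[C:1]#[C:4]O.O=[C:10]=[O:6]`, and the second reaction, `C[CH:9]([NH:5][C-:12]=[NH2+])[CH3:8]>>C[CH:9]=[CH2:8].[H]/[N:5]=[CH:12]\N`. Which has the higher barrier, the breakup of a four-membered ring ester into carbon dioxide and a hydroxyl-bearing alkyne, or the breakup of an open-chain isopropyl amino compound into propene and formamidine, and how wide is the gap between them in electronic energy and in free energy?

The starting molecule of the first reaction is a ring of four atoms, three carbons and one oxygen. C1 carries a methyl group and is joined by a double bond to C4. C4 carries a hydroxyl group and a single bond to C10. C10 bears a doubly bonded oxygen outside the ring and a single bond to O6, and O6 is joined to C1, so the ring closes. The carbonyl carbon and the ring oxygen make the ring a cyclic ester. With its hydroxyl group directly on a doubly bonded carbon, the molecule is an enol as well. Four bonds to hydrogen can be counted on the drawing: three on the methyl group and one on the hydroxyl group. Two ring bonds break in this reaction, C10-C4 and C1-O6, and they share no atom. C10-O6 rises to a double bond, and C4-C1 rises to a triple bond. No new bond appears between atoms that were unconnected at the start. The ring is gone at the end. Carbon dioxide leaves with C10 at its centre, O6 on one side and the former carbonyl oxygen on the other. The other fragment has C1 and C4 joined by a triple bond, with the methyl group still on C1 and the hydroxyl group still on C4. All four bonds to hydrogen stand in this fragment, on the same atoms as at the start, and carbon dioxide carries none. At the transition state the reacting atoms form a ring of four atoms: C1, C4, C10 and O6.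

The starting molecule of the second reaction is an open chain with an isopropyl group on nitrogen. C9 is the central carbon of that group. It carries one hydrogen, an unlabelled methyl group, and a second methyl group whose carbon is C8, and H8 is one of the three hydrogens on C8. C9 is also bonded to N5, a nitrogen with one hydrogen, and N5 is joined by a single bond to C12. C12 is drawn with a formal negative charge and bears no hydrogen at the start. A double bond links it to an outer nitrogen that has two hydrogens and a formal positive charge, and the two charges cancel over the molecule. Ten bonds to hydrogen can be counted: three on the unlabelled methyl group, one on C9, three on C8, one on N5 and two on the outer nitrogen. C8-H8 and C9-N5 break here, and C12-H8 forms. H8 thus moves from C8 to C12. C12-N5 rises to a double bond, C9-C8 rises to a double bond, and the bond from C12 to the outer nitrogen drops to a single bond. The molecule splits at C9-N5 into two fragments. C9 and C8 end as the double bond of propene, with the unlabelled methyl group on C9. N5, C12 and the outer nitrogen end as formamidine: N5 keeps its hydrogen, C12 now carries the former H8, and the outer nitrogen keeps its two hydrogens and loses its formal charge. Propene carries six bonds to hydrogen and formamidine four. At the transition state the reacting atoms form a ring of five atoms: C12, N5, C9, C8 and H8.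

Read side by side, the two drawings share a plan. Each starts from one molecule and ends as two, each breaks two bonds, and each raises two further bonds in order. Each also ends with a carbon-carbon multiple bond, triple in the first reaction and double in the second. The first reaction starts from a ring and the second from an open chain. The first reaction has oxygen as its only heteroatom and the second has nitrogen. Formal charges appear only in the second drawing, and a new bond forms only in the second reaction. In the second reaction a hydrogen also travels between two heavy atoms. Counted off the two drawings, one or more of the bonds that form or break in the second reaction end at a hydrogen atom, in the first reaction none does; both start from one molecule and end as more than one; the two are paired because their electronic barriers lie within 5.0 kcal/mol, their heavy atoms within three, they share no molecule and are not of one class.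

Each barrier is counted from the minimum at the reactant end of the path; all stand at ωB97M-V/def2-TZVP on geometries from B3LYP-D3(BJ)/def2-SVP in the gas phase. A frequency calculation at B3LYP-D3(BJ)/def2-SVP gives the zero-point and thermal terms; the temperature is 298.15 K. From electronic energy to free energy, the first reaction's barrier in kcal/mol reads 38.1 (electronic energy), 36.2 (zero-point energy added), 36.3 (enthalpy), 36.0 (free energy, harmonic, 1 atm), 36.1 (free energy, low modes after Grimme, 1 M). For the second reaction, in kcal/mol: 42.9 in electronic energy, 38.9 with zero-point energy, 38.7 as an enthalpy, 39.8 as a free energy (harmonic, 1 atm), 39.3 as a free energy (low modes after Grimme, 1 M).

The ring ester and the open-chain compound each stand alone on the left of their drawings. From 1 atm to 1 M neither free-energy barrier moves: in each reaction one species becomes one saddle point. The low modes' treatment after Grimme moves the first reaction's barrier by about +0.1 and the second's by about -0.6 kcal/mol in the last step, apart from the standard state.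

The second reaction's barrier is the higher in both: by 4.8 kcal/mol in electronic energy and by 3.2 kcal/mol in free energy (low modes after Grimme, 1 M), a gap narrower by 1.6 kcal/mol. Step by step, the first reaction's barrier less the second's changes by +2.1 with zero-point energy, by +0.3 on the way to enthalpy, by -1.4 on the way to free energy and by +0.6 kcal/mol in the last step: together +1.6 kcal/mol, from -4.8 kcal/mol in electronic energy to -3.2 kcal/mol in free energy (low modes after Grimme, 1 M); a plus raises the first reaction's barrier against the second's. Of the four steps zero-point energy moves the gap most; that step leads in 81 of every 100 pairs of this kind (a hydrogen at the changing bonds in one reaction alone; both from one molecule to more than one) drawn as this one is, computed alike, in which one step leads at all; zero-point energy and the step to free energy pull against each other. Adding zero-point energy moves the second reaction's barrier by -4.0 and the first reaction's by -1.9 kcal/mol: the second reaction's step is the lower by 2.1 kcal/mol.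

C8-H8 sits on one of the two methyl groups of the isopropyl unit, next to C9. Above 2,500 cm-1 the first reaction has four modes in the reactant and four at the saddle point, the second ten and nine; in both the first count equals the number of bonds to hydrogen atoms; in the second reaction one bond to hydrogen breaks, C8-H8, and one such mode is missing at the saddle point; in the first reaction none breaks and none is missing. For the ring ester and the open-chain compound, with the stretches of the bonds to hydrogen set apart from everything else, the modes above 2,500 cm-1 move the first reaction's barrier by -0.5 and the second's by -3.7 kcal/mol: the second reaction's part is the lower by 3.2 kcal/mol; all other modes together move the first's by -1.4 and the second's by -0.3 kcal/mol. The second reaction moves H8 from C8 to C12, and for this pair the zero-point step is the lower where a hydrogen is among the atoms whose bonds form or break, as in 82 of 100 pairs of this kind; here every pair of the kind is counted, whichever step leads, and only the two zero-point steps are compared. The modes above 2,500 cm-1 are the stretches of the bonds to hydrogen; in the second reaction the hydrogen whose bond breaks has no such stretch at the saddle point, and that stretch's zero-point energy comes off the barrier; of the 3.2 kcal/mol that the modes above 2,500 cm-1 put between the two zero-point steps, all other modes together take back 1.1 kcal/mol.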